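`FC(F)(F)c1ccc(/[CH:3]=[CH:5]/[CH2:8][SiH3:4])cc1>>FC(F)(F)c1ccc([C@@H:3]([CH:5]=[CH2:8])[SiH3:4])cc1`

`FC(F)(F)O/[CH:3]=[CH:5]/[CH2:8][SiH3:4]>>FC(F)(F)O[C@H:3]([CH:5]=[CH2:8])[SiH3:4]`

The two reactions drawn here belong to one class: read from left to right, each is a 1,3-silyl shift of an allylsilane.

The single change between the two structures is the group on C3. In the 4-(trifluoromethyl)phenyl member, C3 is bonded to a carbon of a benzene ring, and a trifluoromethyl group stands para to that carbon on the ring. In the trifluoromethoxy member, C3 is bonded to an oxygen atom, and that oxygen carries a trifluoromethyl group. The rest of each starting molecule is the same three-carbon chain: C3 is double-bonded to C5 in a trans alkene, C5 is bonded to C8, and C8 carries the silyl group through Si4. In both reactions the Si4-C3 bond forms and the Si4-C8 bond breaks, while C5-C3 drops to a single bond and C8-C5 rises to a double bond. C3 is an atom that gains a bond, and the changed group sits directly on it. In each product, C3 bears the silyl group, the changed group, one hydrogen and a vinyl group made of C5 and C8, with C8 as a terminal methylene. C3 is a stereocentre in both products as drawn.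

One set of geometries, from the gas phase, serves both media; gaps of 1.0 kcal/mol or less are left uncalled; the zero of both barriers is the reactant at its lowest located minimum; electronic energy and the level B3LYP-D3(BJ)/def2-SVP apply to every barrier here.

For the 4-(trifluoromethyl)phenyl member the barrier in the gas phase is 47.5 kcal/mol, for the trifluoromethoxy member it is 53.7 kcal/mol; the gap is 6.2 kcal/mol, and the lower barrier is the 4-(trifluoromethyl)phenyl member's.

The barriers in a conductor-like polarizable continuum model of acetonitrile are 46.4 kcal/mol for the 4-(trifluoromethyl)phenyl member and 53.2 kcal/mol for the trifluoromethoxy member; the 4-(trifluoromethyl)phenyl member's is the lower by 6.8 kcal/mol.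

The change from the gas phase to the conductor-like model of acetonitrile moves the 4-(trifluoromethyl)phenyl member's barrier by -1.1 kcal/mol and the trifluoromethoxy member's by -0.5 kcal/mol; the gap, the trifluoromethoxy member's barrier less the 4-(trifluoromethyl)phenyl member's, goes from +6.2 kcal/mol to +6.8 kcal/mol: a move of 0.6 kcal/mol.

Among 257 counted pairs that 198 reactions of the class form, the sizes of the moves have these medians: 1.1 kcal/mol for a barrier, 0.3 kcal/mol for a gap; for eight of ten gaps the move is 0.9 kcal/mol or less; of the 166 pairs whose gap is called in the gas phase, the order in the conductor-like model of acetonitrile is the same in 160, the reverse in none and too close to call in 6; this pair is one of those counted.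

With a further pair of the class in view, the gap in the conductor-like model of acetonitrile is estimated as the gap in the gas phase, plus or minus 0.9 kcal/mol in eight cases of ten; against a gap's 0.3 kcal/mol, a barrier's own median move is 1.1 kcal/mol: twice as much or more; these numbers leave aside how near the continuum model comes to the truth.

This pair's gap moves by 0.6 kcal/mol, within the allowance of 0.9 kcal/mol; the pair's order holds: the 4-(trifluoromethyl)phenyl member has the lower barrier in the gas phase and in the conductor-like model of acetonitrile.

How often such an estimate holds was counted on some computed cases of the class; for further cases it may hold less often.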